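The question is which bonds change in `CC[C@@:4]1(C(F)F)[CH2:5][C:3](=O)[O:2]1>>CC[C:4](C(F)F)=[O:2].O=[C:3]=[CH2:5]` and how high the barrier of this step stands.

C4 is the quaternary ring carbon: it carries an ethyl group and a difluoromethyl group, and it is bonded to the ring oxygen O2 and to the ring methylene C5. C5 has two hydrogens and links C4 to the carbonyl carbon C3. C3 carries the exocyclic carbonyl oxygen and closes the ring through O2. The reactant `CC[C@@:4]1(C(F)F)[CH2:5][C:3](=O)[O:2]1` is therefore a four-membered lactone, with three carbons and one oxygen in its ring. C4 is the one stereocentre of the reactant, and neither product has a stereocentre.

Now read across the arrow. The products are the ketone `CC[C:4](=[O:2])C(F)F` and ketene, `[CH2:5]=[C:3]=O`. C5-C4 breaks and O2-C3 breaks. These two ring bonds share no atom, so the ring comes apart into two fragments, and each fragment holds one of the two remaining ring bonds. C4-O2 rises to a double bond, and this is the carbonyl group of the ketone, with the ethyl group and the difluoromethyl group still on C4. C5-C3 rises to a double bond, and C3 then has two double bonds, one to C5 and one to its carbonyl oxygen. The ring oxygen O2 thus ends up as the ketone oxygen, whereas the exocyclic oxygen stays on C3 as the ketene oxygen. The six carbons of the reactant divide into four in the ketone and two in ketene. No bond forms between atoms that were apart in the reactant, and the bonds within the ethyl group and the difluoromethyl group stay as drawn. All three species are neutral as drawn.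

How high is the barrier to this cleavage?

No structure was relaxed in a solvent: each number there rests on single points at the gas-phase geometries and is set against the gas phase; energies are electronic, at B3LYP-D3(BJ)/def2-SVP, the barrier counted from the minimum at the reactant end of the path; 0.5 kcal/mol or less counts as about the same. For the cleavage of the lactone ring, the calculation arrives at a barrier of 55.4 kcal/mol in the gas phase. Acetonitrile raises the barrier by 2.1 kcal/mol in the conductor-like model and raises it by 2.4 kcal/mol in SMD. Toluene raises the barrier by 1.2 kcal/mol in the conductor-like model and raises it by 1.2 kcal/mol in SMD. Of the two solvents in the conductor-like model, acetonitrile gives the higher barrier, by 0.9 kcal/mol. By charge is meant the IAO charge. The labelled atoms are the four ring atoms C4, C5, C3 and O2 as drawn: C5-C4 breaks, O2-C3 breaks, C5-C3 rises to a double bond and C4-O2 rises to a double bond. The labelled atoms bear 0.30 e more charge, whatever its sign, at the transition state than at the reactant end of the path. Of every 100 steps computed alike whose labelled atoms bear over 0.10 e more charge, signs aside, at the transition state, acetonitrile in the conductor-like model lowers the barrier in 64, leaves it about the same in 20 and raises it in 16: this step is one of the 16 with the higher barrier; in SMD acetonitrile raises this step's barrier.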